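Note to self, the step to keep in mind: `CC(=O)[N-:7][N+:1](C)=[CH2:5].Brc1ccc([C:3]#[CH:4])cc1>>CC(=O)[N:7]1[N:1](C)[CH2:5][C:3](c2ccc(Br)cc2)=[CH:4]1`.

The forecaster reasoned at once that the acetyl group on N7 would spread the negative charge into the carbonyl and temper the nucleophilicity of that nitrogen. The forecaster assumed that a tempered N7 would slow the step somewhat.

Now what the drawing itself shows. N1 carries the positive charge and a methyl group, with a double bond to the methylene carbon C5 and a single bond to N7. N7 carries the negative charge and the acetyl group. In the alkyne, C3 bears the bromophenyl ring and C4 bears a hydrogen. Two bonds form, C5-C3 and N7-C4. C5-N1 drops to a single bond, and the triple bond C3-C4 becomes a double bond. The product holds a five-membered ring.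

As drawn, from left to right, this step is a 1,3-dipolar cycloaddition of an azomethine imine to an alkyne.

Partner A is `[CH2:5]=[N+:1](C)[N-:7]C(C)=O`, which bears N1, C5 and N7, and partner B is `[CH:4]#[C:3]c1ccc(Br)cc1`, which bears C3 and C4.

Back to the forecast. The forecaster reasoned that the bromophenyl ring on C3 would stabilise developing character at that carbon and help the C5-C3 side. It expected the soft methylene end C5 to bond to the activated C3 ahead of the acyl-deactivated N7 reaching C4. So C5-C3 should be the shorter of the two forming bonds at the saddle point, with N7-C4 the longer. The forecaster argued that the straight geometry of the alkyne would ask for little distortion before bonding begins. The saddle point should therefore sit roughly midway along the path. The forecaster concluded that the transition state would be central. From these thoughts the forecaster inferred a barrier and a length for each forming bond.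

Now to the calculation. The level is ωB97M-V/def2-TZVP//B3LYP-D3(BJ)/def2-SVP in the gas phase, the energies are given in electronic energy and a barrier is counted from the separated molecules, unless something else is named. On the geometries optimised at B3LYP-D3(BJ)/def2-SVP, the saddle point's and those of the minima on both sides, the barrier in electronic energy above the separated molecules in the gas phase comes to 8.0 kcal/mol at B3LYP-D3(BJ)/def2-SVP, 15.9 kcal/mol at B3LYP/6-31G(d), 13.7 kcal/mol at M06-2X/def2-TZVP, 9.7 kcal/mol at PBE0-D3(BJ)/def2-TZVP and 13.0 kcal/mol at ωB97M-V/def2-TZVP. The blind forecast of 16.0 kcal/mol for the barrier in electronic energy above the separated molecules at ωB97M-V/def2-TZVP//B3LYP-D3(BJ)/def2-SVP in the gas phase came out 3.0 kcal/mol too high.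

The full step comes with a -64.0 kcal/mol reaction energy in electronic energy between the separate, relaxed molecules of the two sides at ωB97M-V/def2-TZVP//B3LYP-D3(BJ)/def2-SVP in the gas phase.

Next, what the partners pay on the way up and what they get back. The electronic distortion energy of partner B at B3LYP-D3(BJ)/def2-SVP in the gas phase, 8.3 kcal/mol, is smaller than that of partner A, 11.9 kcal/mol. Against that stands an electronic interaction energy of -12.3 kcal/mol between the two distorted partners at the transition state at B3LYP-D3(BJ)/def2-SVP in the gas phase. On the frontier orbitals, the gap from the HOMO of partner A to the LUMO of partner B at B3LYP-D3(BJ)/def2-SVP, 4.6 eV, and the gap from the HOMO of partner B to the LUMO of partner A at B3LYP-D3(BJ)/def2-SVP, 4.8 eV, are about the same.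

Now the saddle point itself. The path has a single stage, and the saddle point has a single imaginary frequency of 323i cm-1. The optimised structure has C5-C3 measuring 2.36 Å at the transition state. The forecast of 2.25 Å for C5-C3 came out 0.11 Å too short, which counts as a hit. At the nitrogen end stands N7-C4 measuring 2.15 Å. The forecast of 2.40 Å for N7-C4 came out 0.25 Å too long. The forecast that C5-C3 would be the shorter of the two forming bonds does not hold.

Where on the path does this saddle point sit? The bond orders are of Wiberg's kind, in the IAO basis and the charges are IAO charges, at B3LYP-D3(BJ)/def2-SVP. The new contacts carry C5-C3 with a bond order of 0.24 at the transition state and N7-C4 with a bond order of 0.31. The two drawn multiple bonds stand at C5-N1 with a bond order of 1.47 and C3-C4 with a bond order of 2.48. Charge has moved as well: partner A has given up 0.10 e of charge at the transition state, and partner B has taken up 0.10 e of charge at the transition state. Then the progress of each new bond: C5-C3 has made 24% of its change in bond order at the transition state, and N7-C4 has made 28% of its change in bond order. The two forming bonds have made 26% of their change in bond order on average. The blind forecast that the transition state would be central does not hold: this is an early transition state.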